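The reactant `C[C:4](=[CH:5]/N)/[C:2](N)=[C:3](/C)O` is an open chain of four labelled carbons in the sequence C3, C2, C4, C5. C3 bears a methyl group and a hydroxy group, C2 an amino group, C4 a methyl group, and C5 a hydrogen and an amino group. As drawn, the double bonds lie at the two ends of the chain, and a single bond links C2 to C4. In the product `C[C:4]1=[C:2](N)[C:3](C)(O)[CH:5]1N` the two end carbons are joined, so the four carbons make up a ring. C3-C5 forms. C2-C3 drops to a single bond, and so does C4-C5. C2-C4 rises to a double bond. C3 ends with four single bonds: to C2, to C5, to its methyl group and to its hydroxy group.

The forecaster pictured a four-electron ring closure of a diene with a single transition state, and it reasoned that the end carbons would twist in the same sense as the bond forms. A path with no resting place between the ends was therefore expected. The forecaster thought that the amino and hydroxy groups on the chain would soften the barrier below that of an unsubstituted diene. It reasoned that the closeness of the groups on C3, C4 and C5 in a small ring would add cost again, and the barrier was still expected to be high. The forecaster judged the closure to be an energy-consuming one, since a small ring would replace a conjugated chain. The forecaster inferred that the transition state should then lie toward the product side.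

The path can now be followed from the reactant end, and two conventions are needed. On energies, unless something else is named, an energy here is an electronic energy at B3LYP-D3(BJ)/def2-SVP in the gas phase, and a barrier is counted from the minimum at the reactant end of the path. On bonds, the bond orders are of Wiberg's kind, in the IAO basis. The thing to watch is the distance between the two end carbons and the bond order that goes with it. Near the middle, at 50% of the stretch of the path in which the bonds change the electronic energy at B3LYP-D3(BJ)/def2-SVP in the gas phase is 58.2 kcal/mol above the minimum at the reactant end of the path, with C3-C5 at 2.29 Å (bond order 0.44). The top of the profile stands close by: the transition state comes at 52% of the stretch of the path in which the bonds change. Its height comes out as a 58.3 kcal/mol barrier in electronic energy above the minimum at the reactant end of the path at B3LYP-D3(BJ)/def2-SVP in the gas phase. A single-point energy on the same geometries yields a 58.4 kcal/mol barrier in electronic energy above the minimum at the reactant end of the path at ωB97M-V/def2-TZVP//B3LYP-D3(BJ)/def2-SVP in the gas phase. Concerning the height, the blind forecast of 38.0 kcal/mol for the barrier in electronic energy above the minimum at the reactant end of the path at B3LYP-D3(BJ)/def2-SVP in the gas phase lies 20.3 kcal/mol under the calculated value. As to the place of the saddle point, the blind forecast that the transition state would be late does not hold: judged by how far the bond changes have come, the transition state is central. What remains to look at is the new bond close to the product end of the stretch, where the ring is about to settle. There, at 96% of the stretch of the path in which the bonds change the electronic energy at B3LYP-D3(BJ)/def2-SVP in the gas phase is 36.9 kcal/mol above the minimum at the reactant end of the path, with C3-C5 at 1.78 Å (bond order 0.85). The blind forecast that the path would run in one stage holds: along the path the bonds change in one stage.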